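In `[CH2:3]=[C:1]([CH2:6][CH2:5][NH2:8])N(C)O` the carbon C1 bears three things: an amino nitrogen that itself bears a methyl and a hydroxyl group, the terminal methylene C3 through a double bond, and a chain of two methylene carbons, C6 and C5, that ends in the primary amine N8. One of the hydrogens on that amine is H8. With labels the reactant is `CN(O)[C:1](=[CH2:3])[CH2:6][CH2:5][NH2:8]`. The products are `[CH2:6]=[C:1]([CH3:3])N(C)O`, in which C3 has become a methyl group and C6 a terminal methylene, and `[CH2:5]=[NH:8]`, the imine made of C5 and N8.

Reading one side against the other gives the list of changes. C3-H8 forms. N8-H8 breaks, and C6-C5 breaks, which cuts the chain and releases the imine. As drawn, C5-N8 rises to a double bond, C6-C1 rises to a double bond, and C1-C3 drops to a single bond. The substituted nitrogen on C1, with its methyl and hydroxyl groups, appears unchanged on both sides of the equation. At the saddle point the reacting atoms form a ring of six atoms: C1, C3, H8, N8, C5 and C6.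

The saddle point and the minima on either side of it were optimised at B3LYP-D3(BJ)/def2-SVP in the gas phase. Three further levels were then applied as single points to these structures. What is open is a matter of numbers. How high is the barrier of this step, and by how much does the value depend on the level at which it is evaluated? A convention is needed for what comes next: unless something else is named, an energy here is an electronic energy at B3LYP-D3(BJ)/def2-SVP in the gas phase, and a barrier is counted from the minimum at the reactant end of the path.

The shifts are taken in turn, beginning with the level that keeps the basis set of the optimisation. In the calculation, going from B3LYP-D3(BJ)/def2-SVP to B3LYP/def2-SVP//B3LYP-D3(BJ)/def2-SVP, in electronic energy in the gas phase, moves the barrier, counted from the minimum at the reactant end of the path, by 0.6 kcal/mol, which counts as about the same. For the next level, going from B3LYP-D3(BJ)/def2-SVP to M06-2X/def2-TZVP//B3LYP-D3(BJ)/def2-SVP, in electronic energy in the gas phase, raises the barrier, counted from the minimum at the reactant end of the path, by 6.3 kcal/mol. For the remaining one, going from B3LYP-D3(BJ)/def2-SVP to ωB97M-V/def2-TZVP//B3LYP-D3(BJ)/def2-SVP, in electronic energy in the gas phase, raises the barrier, counted from the minimum at the reactant end of the path, by 7.0 kcal/mol. These statements concern one saddle point and four levels, and nothing beyond that is shown by them.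

As for the absolute values, the barrier in electronic energy above the minimum at the reactant end of the path in the gas phase, always with the saddle point and the minima on both sides as optimised at B3LYP-D3(BJ)/def2-SVP, comes to 42.2 kcal/mol at B3LYP-D3(BJ)/def2-SVP, 42.8 kcal/mol at B3LYP/def2-SVP, 48.5 kcal/mol at M06-2X/def2-TZVP and 49.2 kcal/mol at ωB97M-V/def2-TZVP.

The reaction energies form a separate matter, being counted between the two minima. At the level of the optimisation the step has a reaction energy in electronic energy between the minima at the two ends of the path at B3LYP-D3(BJ)/def2-SVP in the gas phase that comes to 17.9 kcal/mol. The single points on the same minima yield a reaction energy in electronic energy between the minima at the two ends of the path at B3LYP/def2-SVP//B3LYP-D3(BJ)/def2-SVP in the gas phase that comes to 17.3 kcal/mol. Next comes a reaction energy in electronic energy between the minima at the two ends of the path at M06-2X/def2-TZVP//B3LYP-D3(BJ)/def2-SVP in the gas phase that comes to 18.4 kcal/mol. The series closes with a reaction energy in electronic energy between the minima at the two ends of the path at ωB97M-V/def2-TZVP//B3LYP-D3(BJ)/def2-SVP in the gas phase that comes to 18.1 kcal/mol.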